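`CS(=O)(=O)/[CH:8]=[CH:5]/C.FC(F)(F)[C:4](=[O:7])[O:10][OH:1]>>CS(=O)(=O)[C@H:8]1[C@H:5](C)[O:1]1.FC(F)(F)[C:4]([OH:7])=[O:10]`

`CO/[CH:8]=[CH:5]/C.FC(F)(F)[C:4](=[O:7])[O:10][OH:1]>>CO[C@H:8]1[C@H:5](C)[O:1]1.FC(F)(F)[C:4]([OH:7])=[O:10]`

Read from left to right, both reactions drawn here are of one class: each is an epoxidation of an alkene by a peracid (the Prilezhaev reaction).

The one change: the group on C8 is a methylsulfonyl group in the methylsulfonyl member and a methoxy group in the methoxy member. The methylsulfonyl member has C8 attached to a sulfur that also bears two doubly bonded oxygens and a methyl group; the methoxy member has C8 attached to an oxygen that also bears a methyl group. Everything else is shared. C8 is doubly bonded to C5, and C5 carries a methyl group, so each alkene is a propene with the varied group on its end carbon. The oxidant in both is trifluoroperacetic acid: a trifluoromethyl group on C4, C4 doubly bonded to O7 and singly bonded to O10, O10 bonded to O1, and O1 bonded to H1.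

Bonds, for both members: C5-O1 and C8-O1 form, O1-O10 and O1-H1 break, and H1-O7 forms. In the drawing, C5-C8 drops to a single bond, C4-O7 drops to a single bond, and O10-C4 rises to a double bond. The changed group therefore sits right on a reacting atom: C8 gains a bond, to O1.

One product is trifluoroacetic acid, with O10 as its carbonyl oxygen and O7 as its hydroxyl oxygen. The other is an epoxide, which has a three-membered ring. Its ring atoms are C5, C8 and O1, and it keeps the varied group on C8.

The barriers are given in electronic energy, in the gas phase; gaps of 1.0 kcal/mol or less are left uncalled; each structure is the one optimised at B3LYP-D3(BJ)/def2-SVP, whatever the level of its energy; a barrier means, for both members, the height above the separated molecules.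

For the methylsulfonyl member the barrier at M06-2X/def2-TZVP is 24.5 kcal/mol, for the methoxy member it is 15.3 kcal/mol; the methoxy member's is the lower by 9.2 kcal/mol.

At ωB97M-V/def2-TZVP, the methylsulfonyl member has a barrier of 20.2 kcal/mol and the methoxy member one of 12.2 kcal/mol; between the two lies a gap of 8.0 kcal/mol, the methoxy member being the lower.

From M06-2X/def2-TZVP to ωB97M-V/def2-TZVP the methylsulfonyl member's barrier moves by -4.3 kcal/mol and the methoxy member's by -3.1 kcal/mol: the gap (the methoxy member's barrier less the methylsulfonyl member's) goes from -9.2 kcal/mol to -8.0 kcal/mol and so moves by 1.2 kcal/mol.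

For the 570 pairs counted in this class, which 412 reactions make up, the same change of level moves a barrier by 4.1 kcal/mol in the median and a pair's gap by 0.2 kcal/mol, sizes without sign; eight of ten gaps move by 0.5 kcal/mol or less; counted over the 443 pairs whose gap is called at M06-2X/def2-TZVP: the same order at ωB97M-V/def2-TZVP in 422, the other order in none, too close to call in 21; this pair is among those counted.

With a further pair of the class in view, the gap at ωB97M-V/def2-TZVP is estimated as the gap at M06-2X/def2-TZVP, plus or minus 0.5 kcal/mol in eight cases of ten; against a gap's 0.2 kcal/mol, a barrier's own median move is 4.1 kcal/mol: twice as much or more; what is counted is what the change of level does to a pair's gap, not the error of either level.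

Here the gap moves by 1.2 kcal/mol, which is beyond the allowance of 0.5 kcal/mol; the methoxy member has the lower barrier at M06-2X/def2-TZVP and at ωB97M-V/def2-TZVP alike: the order holds.

How often such an estimate holds was counted on some computed cases of the class; for further cases it may hold less often.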